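Which bonds have to be made and broken in `O=[C:1]=[CH2:5].ClC=[C:7]=[O:9]>>O=[C:1]1[CH2:5]/[C:7](=C/Cl)[O:9]1`?

The step drawn here, read from left to right, is a [2+2] cycloaddition of two ketenes to a 4-alkylidene beta-lactone (the diketene type).

Two bonds have to be made, C5-C7 and C1-O9, and no bond breaks as drawn. C5-C1 and C7-O9 are double bonds in the reactants, and each drops to a single bond.

Now look at what carries those bonds. One molecule is ketene itself, `[CH2:5]=[C:1]=O`. Its central carbon, C1, has two double bonds, one to C5 and one to an oxygen that carries no label. C5 is a methylene end with two hydrogens. The other molecule, `[O:9]=[C:7]=CCl`, is a ketene with a chlorine on its end carbon. Its central carbon, C7, also has two double bonds, one to O9 and one to that end carbon, which bears the chlorine and one hydrogen. O9 is the terminal oxygen of this molecule, and it has no other neighbour.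

Each molecule therefore brings two adjacent atoms to the reaction: C1 and C5 from ketene itself, C7 and O9 from its chlorinated relative. The methylene end C5 bonds to the central carbon C7, while the central carbon C1 bonds to the oxygen O9. The unlabelled oxygen on C1 and the carbon bearing the chlorine take part in neither new bond.

The product, `O=[C:1]1[CH2:5]/[C:7](=C/Cl)[O:9]1`, has a new four-membered ring that runs through C1, C5, C7 and O9 in turn. In it, C1 bears its carbonyl oxygen outside the ring, and C5 keeps its two hydrogens. C7 bears an exocyclic double bond to the carbon with the chlorine, and O9 is the ring oxygen, singly bonded to C1 and C7.

B3LYP-D3(BJ)/def2-SVP for energies, geometries and harmonic frequencies alike, ideal gases at 298.15 K and 1 atm each; in this class two molecules meet at the saddle point, and barriers count from the separated molecules. Added here are the changes in zero-point energy and thermal enthalpy and the entropy term, which is minus the temperature times the change in entropy. The barrier goes from 14.2 kcal/mol in electronic energy to 28.3 kcal/mol in free energy: by +14.1 kcal/mol. By itself the entropy term is +12.7 kcal/mol: two molecules that moved freely are one unit at the saddle point, and that motion is now vibration. 272 reactions of the class are counted: their median correction is +14.0 kcal/mol, and four of five run from +13.1 kcal/mol to +14.9 kcal/mol; here it lies inside that range. Among these reactions a correction of +14.0 kcal/mol brought the electronic barrier to the one in free energy, within a margin of 0.9 kcal/mol, in at least four cases in five. Here: 28.2 kcal/mol by the sum, 28.3 kcal/mol by the calculation: 0.1 kcal/mol apart, inside the margin.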